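Problem. For the rearrangement `C[CH2:5][C:9](O)(C(O)(O)[CH:8]=[O:7])[OH:2]>>C[CH2:5][CH:8](C(O)(O)[C:9](O)=[O:2])[OH:7]`, how high is the barrier, and what is the reaction energy? On the convention of the answer: the level is B3LYP-D3/TZVP in the gas phase and the energies are given in electronic energy, unless something else is named; a barrier is counted from the reactant as the data set optimised it on its own. The RGD1 data set reports no path followed from this saddle point at a DFT level; it assigned the saddle point to this reaction with a trained classifier; the energies, at B3LYP-D3/TZVP, are the set's own, and the bond orders and charges are ours, at B3LYP-D3(BJ)/def2-SVP on the set's geometries. The data set lists this step in the opposite direction: the side told here as the reactant is the one that it lists as the product, and the barrier told here is counted from the data set's own energies of the saddle point and of that side.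

Solution. The reactant `C[CH2:5][C:9](O)([OH:2])C(O)(O)[CH:8]=[O:7]` is a chain of five carbon atoms. C9 carries the ethyl group through C5, two hydroxyl groups, one of which is O2 with H2, and the middle carbon. That middle carbon carries two hydroxyl groups of its own and the aldehyde group made of C8 and O7. In the product `C[CH2:5][CH:8]([OH:7])C(O)(O)[C:9](=[O:2])O` the ethyl group stands on C8, O7 carries the former H2 as a hydroxyl group, and C9 is the carbon of a carboxylic acid group with O2 as its carbonyl oxygen.

Setting the two drawings side by side gives the bonds. C9-C5 breaks and C5-C8 forms, which puts the ethyl group on the other side of the middle carbon. O2-H2 breaks and O7-H2 forms, which puts the proton on the former aldehyde oxygen. C8-O7 drops to a single bond, and C9-O2 rises to a double bond. The six reacting atoms C5, C9, O2, H2, O7 and C8 close a ring at the transition state.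

What would one say of this saddle point from the drawings alone? The forecaster reasoned that the ethyl carbon would have to bridge over the middle carbon. It reasoned that such a shift of a saturated carbon should have poor overlap, and that the breaking bond would need much stretching while the new bond could form. The forecaster judged that the proton relay through the six-membered ring should be the easier part, but that it could do little against the cost of the carbon bridging. A high barrier was therefore expected. The migrating carbon was expected to stand between its two partners, and the proton was expected to stay close to O2, since the forecaster thought that the proton shift would be the less advanced of the two events.

The geometry comes next. The saddle point shows 2.27 Å for C9-C5 and 1.08 Å for O2-H2 and 2.19 Å for C5-C8 and 1.43 Å for O7-H2 at the transition state. On the new carbon-carbon bond: the forecast of 2.20 Å for C5-C8 is 0.01 Å longer than the calculated value and counts as a hit. On the hydroxyl bond: the forecast of 1.20 Å for O2-H2 is 0.12 Å longer than the calculated value and counts as a hit.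

How far has each bond changed in this picture? On the meaning of the numbers: the charges are IAO charges and the bond orders are of Wiberg's kind, in the IAO basis, at B3LYP-D3(BJ)/def2-SVP on the data set's geometries. For the carbon shift the calculation gives a C9-C5 bond order of 0.33 at the transition state and a C5-C8 bond order of 0.38. Expressed as shares, C9-C5 has made 66% of its change in bond order, and C5-C8 has made 39% of its change in bond order. For the proton the calculation gives an O2-H2 bond order of 0.57 and an O7-H2 bond order of 0.27. As shares, O2-H2 has made 31% of its change in bond order, and O7-H2 has made 30% of its change in bond order. On the breaking carbon-carbon bond and the hydroxyl bond: C9-C5 is further along than O2-H2 at the transition state. The two carbon-oxygen bonds of the ring show a C8-O7 bond order of 1.49 at the transition state and a C9-O2 bond order of 1.29. The charges place -0.38 e on C5 and 0.48 e on C9. Over the whole ring, on average the four forming and breaking bonds stand at 41% of their change in bond order, and the saddle point is central.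

Now the energies. For the climb the calculation gives a barrier in electronic energy at B3LYP-D3/TZVP in the gas phase (above the reactant as the data set optimised it on its own) that comes to 60.5 kcal/mol. On this height: the blind forecast of 55.0 kcal/mol for the barrier in electronic energy at B3LYP-D3/TZVP in the gas phase (above the reactant as the data set optimised it on its own) lies 5.5 kcal/mol under the calculated value. For the balance between the two sides the calculation gives a reaction energy in electronic energy at B3LYP-D3/TZVP in the gas phase (between the molecules of the two sides, each as the data set optimised it on its own) that comes to -17.1 kcal/mol. The way back has a reverse barrier of 77.5 kcal/mol in electronic energy at B3LYP-D3/TZVP in the gas phase (above the product as the data set optimised it on its own).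

The answer: a barrier of 60.5 kcal/mol in electronic energy at B3LYP-D3/TZVP in the gas phase (above the reactant as the data set optimised it on its own); a reaction energy of -17.1 kcal/mol in electronic energy at B3LYP-D3/TZVP in the gas phase (between the molecules of the two sides, each as the data set optimised it on its own).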